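`C[c:8]1[cH:9][c:5]([CH3:3])[nH:4][cH:7]1`

Let us start with the bonds. C3-H3 breaks, C7-H7 breaks, and H3-H7 forms, and that is the whole list of bonds made and broken as drawn. We write the step out in full: `C[c:8]1[cH:9][c:5]([CH3:3])[nH:4][cH:7]1>>C[c:8]1[cH:9][c:5]([CH2+:3])[nH:4][c-:7]1.[H][H]`.

The reactant `C[c:8]1[cH:7][nH:4][c:5]([CH3:3])[cH:9]1` is a five-membered ring with one nitrogen, N4, and two methyl groups. C3 is the methyl carbon on C5, and C5 is bonded to N4. On the other side of N4 we find C7, which carries H7. One hydrogen leaves from the methyl group, one leaves from the ring carbon, and the two depart as `[H][H]`. What stays is `[CH2+:3][c:5]1[cH:9][c:8](C)[c-:7][nH:4]1`, drawn with a positive formal charge on C3 and a negative one on C7.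

We trace the reacting atoms around at the saddle point: C3, H3, H7, C7, N4, C5 and back to C3. That is a ring of six atoms.

Now we need energies, and a convention for them: the level is B3LYP-D3(BJ)/def2-SVP in the gas phase and the energies are given in electronic energy, unless something else is named; a barrier is counted from the minimum at the reactant end of the path. The saddle point and the minima on both sides were optimised at that level, and the other two levels are single points on those geometries.

Our questions are these. How high is the barrier for this step? How much does the number move when we change the level and keep the structures?

We take the shifts before the barriers themselves. For the first of the other levels, the calculation tells us that in electronic energy in the gas phase, the change from B3LYP-D3(BJ)/def2-SVP to M06-2X/def2-TZVP//B3LYP-D3(BJ)/def2-SVP raises the barrier, counted from the minimum at the reactant end of the path, by 3.1 kcal/mol. For the second, we find that in electronic energy in the gas phase, the change from B3LYP-D3(BJ)/def2-SVP to ωB97M-V/def2-TZVP//B3LYP-D3(BJ)/def2-SVP moves the barrier, counted from the minimum at the reactant end of the path, by 0.4 kcal/mol, which counts as about the same.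

Next come the barriers, in the same order of levels, and the calculation gives them as follows: on the geometries optimised at B3LYP-D3(BJ)/def2-SVP, the saddle point's and those of the minima on both sides, the barrier in electronic energy above the minimum at the reactant end of the path in the gas phase comes to 133.0 kcal/mol at B3LYP-D3(BJ)/def2-SVP, 136.0 kcal/mol at M06-2X/def2-TZVP and 133.4 kcal/mol at ωB97M-V/def2-TZVP.

That leaves the other end of the path. For the geometry's own level the calculation gives an 83.0 kcal/mol reaction energy in electronic energy between the minima at the two ends of the path at B3LYP-D3(BJ)/def2-SVP in the gas phase. The next level gives an 82.5 kcal/mol reaction energy in electronic energy between the minima at the two ends of the path at M06-2X/def2-TZVP//B3LYP-D3(BJ)/def2-SVP in the gas phase. The third level gives an 81.0 kcal/mol reaction energy in electronic energy between the minima at the two ends of the path at ωB97M-V/def2-TZVP//B3LYP-D3(BJ)/def2-SVP in the gas phase.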